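On seeing the structures, the forecaster thought of a cycloaddition in which a four-carbon chain would add across a carbon-carbon double bond. The sentences that follow retell that reasoning before any computed value is brought in.

What do the drawings say by themselves? The reaction is `Cl[C:3]([CH:9]=[CH2:5])=[CH2:8].O=C1C=C(Cl)C(=O)[CH:1]=[CH:7]1>>O=C1C=C(Cl)C(=O)[C@@H:1]2[CH2:5][CH:9]=[C:3](Cl)[CH2:8][C@H:7]12`. To give the molecules their names, partner A is `[CH2:5]=[CH:9][C:3](=[CH2:8])Cl`, which bears C3, C5, C8 and C9, and partner B is `O=C1[CH:7]=[CH:1]C(=O)C(Cl)=C1`, which bears C1 and C7. In partner A the chain runs C5, C9, C3, C8, and the chlorine atom stands on C3. In partner B the atoms C1 and C7 are joined by a double bond, and each of them is next to a carbonyl carbon. The bonds C5-C1 and C8-C7 form, so a new six-membered ring is fused to the ring of partner B. In the product C5-C9, C3-C8 and C1-C7 are drawn single, and the double bond of the new ring stands between C9 and C3.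

How long would the two new bonds be at the saddle point? The forecaster reasoned that the chlorine atom should give electron density through its lone pair while pulling it away inductively. It reasoned that the end of the chain next to the chlorine-bearing carbon should carry the greater share of that density. The forecaster judged the two ends of the attacked double bond to be almost equivalent, so it expected the unevenness to come from the chain. It therefore expected the C8-C7 contact to be the shorter of the two and the C5-C1 contact the longer.

Where on the way would the saddle point lie, and how high? The forecaster argued that two carbonyl groups should make the attacked double bond a strongly electron-poor partner. It expected a strongly exothermic reaction with both new bonds still long at the top. Its committed guess was that the transition state would be central. The forecaster thought that an activated double bond and a chain of ordinary reactivity should meet over a barrier of no great height.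

Now the calculation, beginning with the geometry. The reacting atoms form a ring of six atoms at the endo saddle point, which has a single imaginary frequency of 433i cm-1. The optimised structure has a C5-C1 distance of 2.28 Å at the transition state. The forecast of 2.32 Å for C5-C1 was 0.04 Å too long, which counts as a hit.

The other contact comes next. Here the saddle point shows a C8-C7 distance of 2.21 Å. On that distance, the forecast of 2.20 Å for C8-C7 was 0.01 Å too short, which counts as a hit.

How far have the bonds come? A convention is needed for this: charges are IAO charges and bond orders are Wiberg bond orders in the IAO basis, at B3LYP-D3(BJ)/def2-SVP. In these terms C5-C1 has made 31% of its change in bond order at the transition state, and C8-C7 has made 37% of its change in bond order. Within the chain and the attacked double bond, the computed structure carries a bond order of 1.35 for C9-C3 and a bond order of 1.42 for C1-C7. As to the place of the saddle point, the blind forecast that the transition state would be central does not hold: the saddle point is early.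

How high is the climb? The convention for energies is this: unless something else is named, an energy here is an electronic energy at ωB97M-V/def2-TZVP on geometries from B3LYP-D3(BJ)/def2-SVP in the gas phase, and a barrier is counted from the separated molecules. On the geometry's own level the calculation finds a barrier of 6.0 kcal/mol in electronic energy above the separated molecules at B3LYP-D3(BJ)/def2-SVP in the gas phase. That value can be split, for the 20.4 kcal/mol of electronic energy to distort partner A, the 9.3 kcal/mol of electronic energy to distort partner B and the electronic interaction energy of -23.7 kcal/mol between them add up to the barrier of 6.0 kcal/mol in electronic energy above the separated molecules at B3LYP-D3(BJ)/def2-SVP in the gas phase. The end of the path lies at a -45.9 kcal/mol reaction energy in electronic energy between the separate, relaxed molecules of the two sides at ωB97M-V/def2-TZVP//B3LYP-D3(BJ)/def2-SVP in the gas phase. The climb itself comes out as a barrier of 13.1 kcal/mol in electronic energy above the separated molecules at ωB97M-V/def2-TZVP//B3LYP-D3(BJ)/def2-SVP in the gas phase. For this last item, the blind forecast of 14.0 kcal/mol for the barrier in electronic energy above the separated molecules at ωB97M-V/def2-TZVP//B3LYP-D3(BJ)/def2-SVP in the gas phase was 0.9 kcal/mol too high, which counts as a hit.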